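Let us put the step on the board and read it from left to right: `C[C:4]#[N+:2][CH2-:9].C/[CH:8]=[CH:1]\C=O>>C[C:4]1=[N:2][CH2:9][C@@H:8](C)[C@H:1]1C=O`.

The forecaster thought that the carbanion-like end C9 would act as a strong nucleophile. As drawn, from left to right, this step is a 1,3-dipolar cycloaddition of a nitrile ylide to an alkene. Partner A is `[CH2-:9][N+:2]#[C:4]C`, which bears N2, C4 and C9, and partner B is `C/[CH:8]=[CH:1]\C=O`, which bears C1 and C8. We read the drawing slowly. C4 and C9 are the two outer atoms of partner A, linked through N2, and C4 carries a methyl group. In partner B, C1 and C8 are joined by the double bond, with the aldehyde group on C1 and a methyl group on C8. Two bonds form: C4-C1 and C9-C8. C1-C8 drops to a single bond, and N2-C4 drops from a triple to a double bond. The product carries a five-membered ring.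

Now we return to the forecaster's line of thought. The forecaster judged that C4 would be electrophilic in character and would pair with C1. It reasoned that the aldehyde group would pull density from C8, so that attack of C9 on C8 would be the main interaction. The forecaster expected C9-C8 to be considerably more developed than C4-C1 at the transition state. It reasoned that the gap between donor and acceptor would be narrow, which would make the addition fast. The forecaster thought the methyl group on C8 would add a little resistance at the carbon under attack. The forecaster concluded that the transition state would be early, with long forming bonds. The forecaster guessed a figure for the barrier and a length for each forming bond.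

Now we turn to the calculation, and we start by fixing our terms: what follows is electronic energy with zero-point energy at ωB97M-V/def2-TZVP on geometries from B3LYP-D3(BJ)/def2-SVP in the gas phase, with each barrier counted from the separated molecules, wherever nothing else is named. How high is the climb? Up on the board goes a barrier that comes to 6.3 kcal/mol above the complex of the two partners, in electronic energy with zero-point energy at ωB97M-V/def2-TZVP//B3LYP-D3(BJ)/def2-SVP in the gas phase. Beside it we write a barrier that comes to 0.9 kcal/mol above the separated molecules, in electronic energy with zero-point energy at ωB97M-V/def2-TZVP//B3LYP-D3(BJ)/def2-SVP in the gas phase. The blind forecast of 8.0 kcal/mol for the barrier in electronic energy with zero-point energy above the separated molecules at ωB97M-V/def2-TZVP//B3LYP-D3(BJ)/def2-SVP in the gas phase lies 7.1 kcal/mol over the calculated value. The far end of the path sits at a reaction energy that comes to -69.5 kcal/mol between the separate, relaxed molecules of the two sides, in electronic energy with zero-point energy at ωB97M-V/def2-TZVP//B3LYP-D3(BJ)/def2-SVP in the gas phase.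

What does it take to bring the two partners into the shapes they have at the saddle point? The electronic distortion energy of partner A at B3LYP-D3(BJ)/def2-SVP in the gas phase, 11.9 kcal/mol, is larger than that of partner B, 4.1 kcal/mol. Against that cost we set an electronic interaction energy of -18.4 kcal/mol between the two distorted partners at the transition state at B3LYP-D3(BJ)/def2-SVP in the gas phase.

We go to the geometry next. Along the path the bonds change in one stage. The optimised structure has C4-C1 at 2.58 Å at the transition state. The forecast of 2.75 Å for C4-C1 is 0.17 Å longer than the calculated value. At the methyl-bearing carbon we have C9-C8 at 2.46 Å. The forecast of 2.25 Å for C9-C8 is 0.21 Å shorter than the calculated value. For a yardstick, we write down C4-C1 at 1.54 Å at the product end of the path and C9-C8 at 1.55 Å.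

Now we ask how far the bonds have come, and again we fix our terms: by bond order is meant the Wiberg bond order in the IAO basis, by charge the IAO charge, at B3LYP-D3(BJ)/def2-SVP. C4-C1 has covered 12% of the way to its product bond order at the transition state, and C9-C8 has covered 25% of the way to its product bond order. On average the two forming bonds stand at 19% of their change in bond order. The blind forecast that the transition state would be early holds: this is an early transition state.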